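The question is what the two molecules of this step carry at their reacting atoms, and which bonds the product side holds that the reactant side lacks.

In `Br[C:9]#[N+:4][O-:1]`, bromine sits on C9, the carbon end of the nitrile oxide, while O1, with its formal negative charge, stands at the other end, on N4, which bears the formal positive charge. In `FC(F)(F)Oc1ccc([C:8]#[N:2])cc1`, C8 of the cyano group sits directly on a benzene ring, and a trifluoromethoxy group stands para to it on that ring.

The step as drawn is `Br[C:9]#[N+:4][O-:1].FC(F)(F)Oc1ccc([C:8]#[N:2])cc1>>FC(F)(F)Oc1ccc(-[c:8]2[o:1][n:4][c:9](Br)[n:2]2)cc1`.

The step drawn here, read from left to right, is a 1,3-dipolar cycloaddition of a nitrile oxide to a cyano group.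

The product, `FC(F)(F)Oc1ccc(-[c:8]2[n:2][c:9](Br)[n:4][o:1]2)cc1`, is one molecule that holds every atom of both reactants. It carries a five-membered ring of two carbons, two nitrogens and one oxygen. Two bonds form: C9-N2 joins the carbon end of the nitrile oxide to the nitrogen of the cyano group, and O1-C8 joins the oxygen of the nitrile oxide to the cyano carbon. C9-N4 is drawn as a triple bond in the nitrile oxide and N2-C8 as a triple bond in the cyano group; on the product side both stand in the new ring, each a double bond in a drawing with alternating bonds. The formal charges on N4 and O1 are absent on the product side.

The level is B3LYP-D3(BJ)/def2-SVP in the gas phase, for geometries and harmonic frequencies too; the class is one in which two molecules become one; each reaction energy is the difference between the separate, relaxed molecules of the two sides: what the product side has, less what the reactant side has; free energies are for ideal gases at 298.15 K, each species at 1 atm.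

This step has an electronic reaction energy of -62.6 kcal/mol; in free energy it stands at -44.9 kcal/mol: a correction of +17.7 kcal/mol.

+15.6 kcal/mol is the entropy term by itself: two freely moving molecules have become one, which trades translation and rotation for vibration; beside the entropy term stands +2.1 kcal/mol of zero-point energy and thermal enthalpy.

For the 22,021 computed steps of whatever class in which two molecules become one, the largest with 28 non-hydrogen atoms, the corrections have their median at +18.1 kcal/mol; +16.1 kcal/mol to +19.7 kcal/mol holds four in five; for a step whose class is not counted, that gives: electronic reaction energy plus 18.1 kcal/mol, margin 2.0 kcal/mol. That count is mostly of cycloadditions, though, and a whole class of any kind can lie outside its margin, often at about 15 kcal/mol.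

In this class by itself 66 steps are counted: a median correction of +17.4 kcal/mol, with four in five from +16.2 kcal/mol to +18.4 kcal/mol; the step told here stands inside that range.

For a further step of the class: add 17.4 kcal/mol to its electronic reaction energy to obtain the one in free energy; margin 1.2 kcal/mol (how far that range reaches from its median); both margins are on the correction between the two kinds of energy, neither on the level's own error.

The coarser rule, worked on this step, gives -44.5 kcal/mol where the calculation has -44.9 kcal/mol: 0.4 kcal/mol apart, inside the coarser rule's margin of 2.0 kcal/mol.

The class's rule on this step: -62.6 kcal/mol plus 17.4 kcal/mol gives -45.2 kcal/mol, 0.3 kcal/mol from the computed -44.9 kcal/mol, inside the class's margin of 1.2 kcal/mol; of the two the class's rule lands nearer.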